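A student asks: in `CCOC(=O)[C:7]1=[CH:3][CH2:9][S:8](=O)(=O)[C@@H:1]1C>>CCOC(=O)/[C:7]([CH:3]=[CH2:9])=[CH:1]\C.O=[S:8]=O`, how high is the barrier, and how far have the two carbon-sulfur bonds stretched at the transition state?

The forecaster thought that the ring would give off sulfur dioxide in one event and that C1-S8 and C9-S8 would both break in it. To follow that thought, read the left-hand structure slowly with me. The ring has five members. Going round it, C7 carries the ester group and is double-bonded to C3. C3 carries one hydrogen and is joined to C9, a methylene carbon. C9 is joined to the sulfur S8, which carries two oxygens. S8 is joined to C1, and C1 carries the methyl group and one hydrogen and closes the ring back onto C7.

Now read the right-hand side. The sulfur stands alone with its two oxygens, and the carbons form an open chain. So C9-S8 and C1-S8 break. C9-C3 rises to a double bond, C7-C1 rises to a double bond, and C3-C7 drops to a single bond. Every link between two carbons on the left is still there on the right, and only its drawn order differs. The ester group stays on C7, and the methyl group stays on C1.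

With only this in view, the forecaster pictured C1 as a secondary carbon. That carbon should support the radical or allylic character developing there better than the unsubstituted C9 would. The C1-S8 bond should therefore be the longer of the two at the transition state. Both bonds should be stretched by then, since the sulfur dioxide should already be bending toward its free geometry and the diene should already be flattening. The forecaster judged that the loss of sulfur dioxide would be uphill in electronic energy. An uphill step should put the transition state on the product side, and the forecaster concluded that it would be late. The ester group should lower the barrier by stabilising the developing diene.

The step drawn here, read from left to right, is a cheletropic loss of sulfur dioxide from a 3-sulfolene to a diene.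

Now we can go through the calculation one question at a time. It locates a saddle point with a single imaginary frequency of 291i cm-1, and along the path the bonds change in one stage.

Begin with the bond from sulfur to the methylene carbon. The optimised structures place C9-S8 at 1.84 Å at the reactant end of the path and C9-S8 at 2.38 Å at the transition state. The forecast of 2.32 Å for C9-S8 is 0.06 Å shorter than the calculated value and counts as a hit.

The bond from sulfur to the methyl-bearing carbon comes next. Here the path runs through C1-S8 at 1.86 Å at the reactant end of the path and C1-S8 at 2.27 Å at the transition state. The forecast of 2.48 Å for C1-S8 is 0.21 Å longer than the calculated value. Set side by side, C9-S8 at the transition state, 2.38 Å, is longer than C1-S8, 2.27 Å. The forecast that C1-S8 would be the longer of the two does not hold.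

Bond orders and charges give a second view of the same structures. The charges are IAO charges and the bond orders are of Wiberg's kind, in the IAO basis, at B3LYP-D3(BJ)/def2-SVP. For the two bonds to sulfur, the saddle point shows a C9-S8 bond order of 0.30 at the transition state and a C1-S8 bond order of 0.36. Along the carbon chain it has a C9-C3 bond order of 1.44, a C7-C1 bond order of 1.30 and a C3-C7 bond order of 1.42.

Now look at the motion across the saddle point. Of the stretching of the two breaking bonds in the imaginary mode, C9-S8 makes up 58%, and of the stretching of the two breaking bonds in the imaginary mode, C1-S8 makes up 42%.

How far have the two breaking bonds come at this point? C9-S8 has made 60% of its change in bond order at the transition state, and C1-S8 has made 52% of its change in bond order. On average the two breaking bonds stand at 56% of their change in bond order, with a synchronicity of 0.93 at the transition state. The blind forecast that the transition state would be late does not hold: the transition state is central.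

The charges are worth reading atom by atom, each beside its value in the reactant. At the sulfur the calculation finds 1.90 e on S8 at the reactant end of the path and 1.51 e on S8 at the transition state. The methylene carbon shows -0.45 e on C9 at the reactant end of the path and -0.33 e on C9 at the transition state. The methyl-bearing carbon shows -0.27 e on C1 at the reactant end of the path and -0.13 e on C1 at the transition state.

That leaves the energy, the question you began with. Unless something else is named, an energy here is an electronic energy at ωB97M-V/def2-TZVP on geometries from B3LYP-D3(BJ)/def2-SVP in the gas phase, and a barrier is counted from the reactant at its lowest located minimum. The whole step comes with a reaction energy of 21.6 kcal/mol in electronic energy between the separate, relaxed molecules of the two sides at ωB97M-V/def2-TZVP//B3LYP-D3(BJ)/def2-SVP in the gas phase. The climb to the saddle point comes out as a 34.3 kcal/mol barrier in electronic energy above the reactant at its lowest located minimum at ωB97M-V/def2-TZVP//B3LYP-D3(BJ)/def2-SVP in the gas phase. The blind forecast of 35.0 kcal/mol for the barrier in electronic energy above the reactant at its lowest located minimum at ωB97M-V/def2-TZVP//B3LYP-D3(BJ)/def2-SVP in the gas phase lies 0.7 kcal/mol over the calculated value and counts as a hit.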